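Let us start with what sits on the atoms that will react. In `CC/[CH:6]=[CH:1]/[CH:5]=[CH2:9]` the chain end C6 carries an ethyl group and the other end, C9, is a bare methylene. In `c1cc(C[CH:7]=[O:4])co1` the aldehyde carbon C7 carries one hydrogen and a methylene that leads to a furan ring, and O4 is its carbonyl oxygen. The whole step as drawn is `CC/[CH:6]=[CH:1]/[CH:5]=[CH2:9].c1cc(C[CH:7]=[O:4])co1>>CC[C@H:6]1[CH:1]=[CH:5][CH2:9][C@@H:7](Cc2ccoc2)[O:4]1`. Two bonds form, C9-C7 and C6-O4. C5-C1 rises to a double bond, while C9-C5, C1-C6 and C7-O4 each drop to a single bond. The ring that closes in `CC[C@H:6]1[CH:1]=[CH:5][CH2:9][C@@H:7](Cc2ccoc2)[O:4]1` has six members, one of them O4.

As drawn, from left to right, this step is a hetero-Diels-Alder reaction of a diene with a heterodienophile.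

We follow the endo path, where the reacting atoms form a ring of six atoms.

What should the climb cost? The forecaster reasoned that neither partner was activated. It expected only a weakly electrophilic carbonyl from an aldehyde with an alkyl substituent. It expected the ethyl group to enrich the diene only a little. The forecaster expected a wide gap between the diene's filled orbital and the carbonyl's empty orbital, and it expected that gap to push the barrier up.

And what should the whole step release? The forecaster reasoned that three pi bonds would be traded for two sigma bonds and a new pi bond. It thought the carbonyl pi bond strong and the new carbon-oxygen sigma bond not much stronger. It also thought that closing the ring would cost some energy. The forecaster concluded that this oxa step would release less energy than an all-carbon one.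

Now we turn to the calculation. Here the level is ωB97M-V/def2-TZVP//B3LYP-D3(BJ)/def2-SVP in the gas phase, energies are told in electronic energy and a barrier is measured from the separated molecules, save where something else is named. The saddle point stands at a barrier of 21.5 kcal/mol in electronic energy above the separated molecules at ωB97M-V/def2-TZVP//B3LYP-D3(BJ)/def2-SVP in the gas phase. The blind forecast of 29.0 kcal/mol for the barrier in electronic energy above the separated molecules at ωB97M-V/def2-TZVP//B3LYP-D3(BJ)/def2-SVP in the gas phase lies 7.5 kcal/mol over the calculated value.

Where do we count from? The two partners also form a complex, and that gives us a second zero. From there the climb comes out as a barrier of 25.4 kcal/mol in electronic energy above the complex of the two partners at ωB97M-V/def2-TZVP//B3LYP-D3(BJ)/def2-SVP in the gas phase. We ask the same question of the method that produced the geometries. Counted from the complex of the two partners the barrier in electronic energy at B3LYP-D3(BJ)/def2-SVP in the gas phase is 4.9 kcal/mol higher than counted from the separated molecules. One caution: in a basis of this size each partner borrows the other's basis functions once the two are close, which lowers the complex and the transition state by a few kcal/mol against the separated molecules (basis-set superposition).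

Next we hold the structures still and change the method. Keeping the structures of the saddle point and of the minima on both sides as B3LYP-D3(BJ)/def2-SVP gave them, the barrier in electronic energy above the separated molecules in the gas phase is 16.1 kcal/mol at B3LYP-D3(BJ)/def2-SVP, 20.4 kcal/mol at M06-2X/6-311+G(d,p), 19.2 kcal/mol at ωB97X-D/def2-SVP and 21.5 kcal/mol at ωB97M-V/def2-TZVP. Now we take the shifts one at a time. Set against B3LYP-D3(BJ)/def2-SVP, M06-2X/6-311+G(d,p)//B3LYP-D3(BJ)/def2-SVP raises the barrier, counted from the separated molecules, by 4.3 kcal/mol; both barriers are in electronic energy in the gas phase. Next, set against B3LYP-D3(BJ)/def2-SVP, ωB97X-D/def2-SVP//B3LYP-D3(BJ)/def2-SVP raises the barrier, counted from the separated molecules, by 3.1 kcal/mol; both barriers are in electronic energy in the gas phase.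

Last we surround the molecules with a continuum, staying with the method of the geometries. For the first solvent, going from the gas phase to a conductor-like polarizable continuum model of toluene at B3LYP-D3(BJ)/def2-SVP, in electronic energy, raises the barrier, counted from the separated molecules, by 1.1 kcal/mol, and going from the gas phase to the SMD (solvation model based on density) continuum model of toluene at B3LYP-D3(BJ)/def2-SVP, in electronic energy, raises the barrier, counted from the separated molecules, by 1.5 kcal/mol. For the second solvent, going from the gas phase to a conductor-like polarizable continuum model of acetonitrile at B3LYP-D3(BJ)/def2-SVP, in electronic energy, raises the barrier, counted from the separated molecules, by 2.0 kcal/mol, and going from the gas phase to the SMD (solvation model based on density) continuum model of acetonitrile at B3LYP-D3(BJ)/def2-SVP, in electronic energy, raises the barrier, counted from the separated molecules, by 2.2 kcal/mol.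

Where does the step lead? The step has a reaction energy that comes to -19.7 kcal/mol in electronic energy between the minima at the two ends of the path at ωB97M-V/def2-TZVP//B3LYP-D3(BJ)/def2-SVP in the gas phase. We also note a reaction energy that comes to -17.2 kcal/mol in electronic energy between the minima at the two ends of the path at B3LYP-D3(BJ)/def2-SVP in the gas phase. It also has a reaction energy that comes to -30.0 kcal/mol in electronic energy between the separate, relaxed molecules of the two sides at ωB97M-V/def2-TZVP//B3LYP-D3(BJ)/def2-SVP in the gas phase. On the overall balance of the step, the blind forecast of -17.0 kcal/mol for the reaction energy in electronic energy between the separate, relaxed molecules of the two sides at ωB97M-V/def2-TZVP//B3LYP-D3(BJ)/def2-SVP in the gas phase lies 13.0 kcal/mol over the calculated value.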